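In `C/[C:4]([CH3:10])=[C:2](\C)[N-:8][N+:5]#[C:9]c1cccc(C#N)c1>>C[C:4](=[CH2:10])/[C:2](C)=[N:8]\[N:5]=[CH:9]\c1cccc(C#N)c1`, the bond to be made is H10-C9 and the bond to be broken is H10-C10. In the reactant H10 is bonded to C10, one of the two methyl carbons on C4, and C9 is the nitrile carbon that carries the cyano-substituted benzene ring. C4 is double-bonded to C2, C2 carries a methyl group and N8, and the formal charges stand on N8, negative, and N5, positive. The rest of the chain is redrawn in the product: C10-C4 rises to a double bond, C2-N8 rises to a double bond, and C4-C2 drops to a single bond. N5-C9 is drawn triple on the left and double on the right, and the product carries no formal charge.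

As drawn, from left to right, this step is a [1,6] shift of hydrogen from a methyl group, cis to the dipole on the far carbon of the vinyl group, to the nitrile carbon of an N-vinyl nitrile imine, giving an azine. This shift is one of two rival steps of this nitrile imine, and this calculation does not show it to beat the other, ring closure to a 4H-pyrazole.

This discussion takes up the one saddle point of that shift. Its geometry and those of the minima on both sides were optimised at B3LYP-D3(BJ)/def2-SVP, and every other level named below is a single point on those geometries. Energies are given in electronic energy at B3LYP-D3(BJ)/def2-SVP in the gas phase and a barrier is counted from the minimum at the reactant end of the path, unless something else is named. Three questions are open. What does going to another level do to the barrier for carrying H10 from C10 to C9? How high is that barrier at each level? And what reaction energy stands at each level?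

The single points are taken one at a time. Going from B3LYP-D3(BJ)/def2-SVP to B3LYP-D3(BJ)/6-31G(d)//B3LYP-D3(BJ)/def2-SVP, in electronic energy in the gas phase, moves the barrier, counted from the minimum at the reactant end of the path, by 0.4 kcal/mol: the two values count as about the same. The other single point comes next. Going from B3LYP-D3(BJ)/def2-SVP to B3LYP/6-31G(d)//B3LYP-D3(BJ)/def2-SVP, in electronic energy in the gas phase, raises the barrier, counted from the minimum at the reactant end of the path, by 1.3 kcal/mol.

The barriers themselves come next, in the same order. The hydrogen shift has a barrier of 18.5 kcal/mol at B3LYP-D3(BJ)/def2-SVP in the gas phase, in electronic energy, above the minimum at the reactant end of the path. The first single point gives a barrier of 18.1 kcal/mol at B3LYP-D3(BJ)/6-31G(d)//B3LYP-D3(BJ)/def2-SVP in the gas phase, in electronic energy, above the minimum at the reactant end of the path. The second single point gives a barrier of 19.8 kcal/mol at B3LYP/6-31G(d)//B3LYP-D3(BJ)/def2-SVP in the gas phase, in electronic energy, above the minimum at the reactant end of the path.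

The azine and the reactant are then set against each other at the same three levels. The calculation has a reaction energy of -26.2 kcal/mol at B3LYP-D3(BJ)/def2-SVP in the gas phase, in electronic energy, between the minima at the two ends of the path. The first single point comes to a reaction energy of -27.8 kcal/mol at B3LYP-D3(BJ)/6-31G(d)//B3LYP-D3(BJ)/def2-SVP in the gas phase, in electronic energy, between the minima at the two ends of the path. The second single point comes to a reaction energy of -26.9 kcal/mol at B3LYP/6-31G(d)//B3LYP-D3(BJ)/def2-SVP in the gas phase, in electronic energy, between the minima at the two ends of the path.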